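In `C[Si](C)(C)O[C@H:9]1[C:1](C)=[CH:5][C:4]1=O>>C[Si](C)(C)O/[CH:9]=[C:1](\C)[CH:5]=[C:4]=O`, which bonds between the labelled atoms have to be made, and which have to be broken?

The step drawn here, read from left to right, is an electrocyclic ring opening of a cyclobutenone to a vinylketene.

Start with the break: C4-C9 breaks, and this is the one bond that is lost outright. No pair of atoms that stands apart in the reactant becomes bonded in the product. What is new on the product side is two double bonds. C1-C9 rises to a double bond, and C4-C5 rises to a double bond. C5-C1, the double bond of the ring, drops to a single bond.

On the left, the molecule is a four-membered ring of C9, C1, C5 and C4. C4 is the carbonyl carbon, C9 bears one hydrogen and a trimethylsilyloxy group, C1 bears a methyl group, and C5 bears one hydrogen. C9 is a stereocentre as drawn. On the right stands an open chain with these four carbons in the order C9, C1, C5, C4, and its end is the ketene unit at C5 and C4. The stereocentre is gone, and the drawn double bond C1-C9 has the oxygen on C9 on the same side as the methyl group on C1.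

One set of geometries, optimised at B3LYP-D3(BJ)/def2-SVP, serves both levels; reaction energies are differences between the reactant and the product, each at its lowest located minimum; electronic energies in the gas phase are used throughout. This step's reaction energy reads -2.5 kcal/mol at M06-2X/def2-TZVP and 0.5 kcal/mol at ωB97M-V/def2-TZVP, a shift of +3.0 kcal/mol; so the reaction energy changes sign with the level. For this class (919 counted steps), the same change of level shifts the reaction energy by +2.5 kcal/mol in the median, by +2.0 kcal/mol to +3.1 kcal/mol in eight of ten; among those counted, this step lies inside that span. Given a further step of the class, the class's rule gives its reaction energy at ωB97M-V/def2-TZVP as the one at M06-2X/def2-TZVP plus 2.5 kcal/mol, with a margin of 0.6 kcal/mol, that span's farthest reach from its median; it is the shift's spread that the margin measures: how near either level comes to the true value is another matter. For this step the rule yields -2.5 kcal/mol plus 2.5 kcal/mol, that is 0.0 kcal/mol, against 0.5 kcal/mol at ωB97M-V/def2-TZVP, a gap of 0.5 kcal/mol, inside the margin.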